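Look first at the groups on the reacting atoms in this reaction: `C[N+:6](=[CH2:2])[CH-:10]/[CH:3]=[C:5](/c1c(F)c(F)c(F)c(F)c1F)[CH3:9]>>C[N:6]([CH3:2])/[CH:10]=[CH:3]\[C:5](c1c(F)c(F)c(F)c(F)c1F)=[CH2:9]`. On the left, C9 is a methyl carbon on C5, and C5 also bears a pentafluorophenyl ring, with fluorine on all five open ring positions. C2 is a methylene end on N6, and N6 also bears a methyl group. As drawn, from left to right, this step is a [1,6] shift of hydrogen from a methyl group, cis to the dipole on the far carbon of the vinyl group, to the methylene end of a vinyl azomethine ylide, giving an N-methyl-1-aminodiene. The molecule on the left carries two formal charges: plus on N6 and minus on C10. N6 is double-bonded to C2 and single-bonded to C10. C10 has one hydrogen and is joined to C3, which also has one hydrogen and is double-bonded to C5. The chain C9, C5, C3, C10, N6, C2 holds the six atoms of the shift, with H9 on C9 at one end and C2 at the other. The molecule on the right is neutral, with no formal charge on any atom. It is an amine: N6 has three single bonds, to C2, to C10 and to the methyl carbon, and C2 is now a second methyl group on N6. H9 passes from C9 to C2. The H9-C2 bond is new on the product side, and the H9-C9 bond is gone. N6-C2 drops to a single bond. C3-C10 rises to a double bond. C5-C3 drops to a single bond. C9-C5 rises to a double bond, and C9 is a terminal methylene on the right. The comparison is of electronic energies in the gas phase; both levels are run on one set of geometries, from B3LYP-D3(BJ)/def2-SVP; reaction energies are differences between the reactant and the product, each at its lowest located minimum. This step's reaction energy reads -16.6 kcal/mol at B3LYP-D3(BJ)/def2-SVP and -23.0 kcal/mol at ωB97M-V/def2-TZVP: the reaction energy shifts by -6.4 kcal/mol. Over 127 counted steps of this class, the median shift is -4.5 kcal/mol and eight of ten fall between -5.7 kcal/mol and -3.3 kcal/mol; among those counted, this step lies under that span. As to a further step of the class, the class's rule gives that step's reaction energy at ωB97M-V/def2-TZVP as the one at B3LYP-D3(BJ)/def2-SVP less 4.5 kcal/mol, give or take 1.2 kcal/mol, as far as that span reaches from the median; that margin is on the change of level alone. On this step: -16.6 kcal/mol less 4.5 kcal/mol gives -21.1 kcal/mol; the value computed at ωB97M-V/def2-TZVP is -23.0 kcal/mol; the two values lie 1.9 kcal/mol apart, outside the margin; taken over unchanged, the value at B3LYP-D3(BJ)/def2-SVP would lie 6.4 kcal/mol from the one at ωB97M-V/def2-TZVP.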